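`[CH:2]#[N+:3][NH-:1].O=C1C=CC(=O)N1C[CH:8]=[CH2:6]`

The bonds that change in this cycloaddition lie in a ring of five atoms: N1, N3 and C2 of the three-atom partner `[CH:2]#[N+:3][NH-:1]`, and C6 and C8 of the terminal alkene in `O=C1C=CC(=O)N1C[CH:8]=[CH2:6]`. In the three-atom partner, C2 carries one hydrogen and is drawn with a triple bond to N3, which bears the formal positive charge; N1 carries one hydrogen and the formal negative charge. In the other partner, C8 is the inner alkene carbon, joined through a methylene group to the imide nitrogen, and C6 is the methylene end. The imide ring holds a carbon-carbon double bond of its own, between its two carbonyl groups, and that bond stands unchanged in the product `O=C1C=CC(=O)N1C[C@H:8]1[NH:1][N:3]=[CH:2][CH2:6]1`.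

Reading reactants against product, two bonds form. C2-C6 closes between the two carbon termini, and N1-C8 closes between the anionic nitrogen and the inner alkene carbon. C6-C8 drops to a single bond. C2-N3 is drawn as a double bond in the product, and the new ring of the drawn product has five members, with C8 as a stereocentre.

Three questions remain open once the structures have been read. How is the path shaped between the complex and the product? Where on it does the transition state lie, and how high? How far has each of the two new bonds come at a given point?

On conventions, the bond orders are of Wiberg's kind, in the IAO basis, and what follows is electronic energy at B3LYP-D3(BJ)/def2-SVP in the gas phase wherever nothing else is named, with each barrier counted from the complex of the two partners.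

As to the shape, the path has a single stage. The place to look on the reactant side is the pair of gaps across which the two new bonds must close, C2 to C6 and N1 to C8. In the computed path, 24% into the stretch of the path in which the bonds change, the electronic energy at B3LYP-D3(BJ)/def2-SVP in the gas phase stands at 8.2 kcal/mol above the complex of the two partners; C2-C6 is 2.45 Å long (bond order 0.16), N1-C8 is 2.52 Å long (0.14).

The next matter is the location of the saddle point. According to the calculation, the transition state comes at 35% of the stretch of the path in which the bonds change, and judged by how far the bond changes have come, the transition state is early. The height of that point is a barrier in electronic energy above the complex of the two partners at B3LYP-D3(BJ)/def2-SVP in the gas phase that comes to 9.5 kcal/mol. A single-point evaluation on the same geometries yields a barrier in electronic energy above the complex of the two partners at ωB97M-V/def2-TZVP//B3LYP-D3(BJ)/def2-SVP in the gas phase that comes to 11.5 kcal/mol.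

For the progress of each new bond taken separately, C2-C6 is half changed at 50% of the stretch of the path in which the bonds change, and N1-C8 is half changed at 56% of that stretch.

What remains is the product end, where the same two contacts are to be inspected once again alongside the energy of the closed ring: 100% into the stretch of the path in which the bonds change, the electronic energy at B3LYP-D3(BJ)/def2-SVP in the gas phase stands at 47.7 kcal/mol below the complex of the two partners; C2-C6 is 1.54 Å long (bond order 0.99), N1-C8 is 1.68 Å long (0.90).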